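`C[Si](C)(C)[N:1]=[N+:9]=[N-:3].C1CC1[CH:4]=[CH2:6]>>C[Si](C)(C)[N:1]1[N:9]=[N:3][C@H:4](C2CC2)[CH2:6]1`

`FC(F)(F)c1ccc([N:1]=[N+:9]=[N-:3])cc1.C1CC1[CH:4]=[CH2:6]>>FC(F)(F)c1ccc([N:1]2[N:9]=[N:3][C@@H:4](C3CC3)[CH2:6]2)cc1`

One class holds both reactions shown: taken from left to right as drawn, either one is a 1,3-dipolar cycloaddition of an azide to an alkene.

Same in both reactions: the alkene, a cyclopropane ring carrying a vinyl group, with C4 as the vinyl carbon attached to that ring and C6 as the terminal methylene, and the azide chain N1, N9, N3. The left-hand side of each reaction holds two separate molecules, this alkene and an azide: trimethylsilyl azide in the trimethylsilyl member, the azide bearing the 4-(trifluoromethyl)phenyl group in the 4-(trifluoromethyl)phenyl member. The right-hand side holds one molecule with a ring of five atoms, running N1, N9, N3, C4, C6.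

Note to self: the changes read alike for both members. New on the right are N1-C6 and N3-C4, two bonds the left-hand side lacks. N1-N9 drops to a single bond. C6-C4 drops to a single bond. The azide's formal charges, plus on N9 and minus on N3, are gone. C4 is a stereocentre on the right.

The one changed group is the substituent on N1. In the trimethylsilyl member, silicon with its three methyl groups is bonded to N1. In the 4-(trifluoromethyl)phenyl member, a benzene ring carbon is bonded to N1, and the trifluoromethyl group stands para to it, further off. On both sides of each reaction the group sits directly on N1, an atom whose bonds change: the end of the azide chain on the left, a ring atom between N9 and C6 on the right.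

One definition serves both members: right-hand side less left-hand side, taken between the separate, relaxed molecules of the two sides; lower means further towards the negative; at 1.0 kcal/mol or less apart, two reaction energies are too close to call; reactants and products keep the structures optimised at B3LYP-D3(BJ)/def2-SVP, at whichever level their energy is computed; gas phase and electronic energy are common to the four reaction energies.

At B3LYP-D3(BJ)/def2-SVP the reaction energy of the trimethylsilyl member is -19.8 kcal/mol and that of the 4-(trifluoromethyl)phenyl member -28.6 kcal/mol, so that the 4-(trifluoromethyl)phenyl member lies 8.8 kcal/mol lower.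

The trimethylsilyl member's reaction energy at ωB97M-V/def2-TZVP amounts to -23.1 kcal/mol, the 4-(trifluoromethyl)phenyl member's to -31.4 kcal/mol: the 4-(trifluoromethyl)phenyl member is lower in reaction energy by 8.3 kcal/mol.

On paper, the 4-(trifluoromethyl)phenyl member's reaction forwards and the trimethylsilyl member's backwards add up to an exchange, whose energy is the 4-(trifluoromethyl)phenyl member's reaction energy less the trimethylsilyl member's.

The step from B3LYP-D3(BJ)/def2-SVP to ωB97M-V/def2-TZVP changes the reaction energy of the trimethylsilyl member by -3.3 kcal/mol and that of the 4-(trifluoromethyl)phenyl member by -2.8 kcal/mol: the difference goes from -8.8 kcal/mol to -8.3 kcal/mol, a change of 0.5 kcal/mol.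

For this class the count runs over 490 pairs, which draw on 505 reactions: this change of level shifts a reaction energy by 2.9 kcal/mol and the difference within a pair by 0.4 kcal/mol, median sizes; in eight pairs out of ten the difference changes by at most 0.9 kcal/mol; a lower member is named at B3LYP-D3(BJ)/def2-SVP in 350 pairs; at ωB97M-V/def2-TZVP that member stays lower in 297, gives way in 3, and the call is too close in 50; this pair is part of that count.

If a further pair from the class is to be judged, the difference at B3LYP-D3(BJ)/def2-SVP serves as the estimate at ωB97M-V/def2-TZVP, to within 0.9 kcal/mol eight times out of ten; of the 350 ranked pairs the ranking survives in 297; the 0.4 kcal/mol of a difference compares with 2.9 kcal/mol for a reaction energy on its own: at least double; the 0.9 kcal/mol reflects how the differences scatter, not how accurate either level is.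

This pair: a change of 0.5 kcal/mol in the difference, within the 0.9 kcal/mol that covers eight pairs in ten; the 4-(trifluoromethyl)phenyl member stays the lower member, at B3LYP-D3(BJ)/def2-SVP and at ωB97M-V/def2-TZVP.

How often such an estimate holds was counted on some computed cases of the class; for further cases it may hold less often.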